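`C[C:5]#[N+:1][O-:6].N#CC/[N:3]=[CH:7]/c1ccccc1`

The bonds of this step change in a ring of five atoms, C5, N1, O6, C7 and N3, and the drawn reaction sets them out: `C[C:5]#[N+:1][O-:6].N#CC/[N:3]=[CH:7]/c1ccccc1>>C[C:5]1=[N:1][O:6][C@@H:7](c2ccccc2)[N:3]1CC#N`. The step drawn here, read from left to right, is a 1,3-dipolar cycloaddition of a nitrile oxide to an imine. Partner A is `C[C:5]#[N+:1][O-:6]`, which bears N1, C5 and O6, and partner B is `N#CC/[N:3]=[CH:7]/c1ccccc1`, which bears N3 and C7.

In partner A, a methyl group stands on C5, which is triply bonded to N1, and N1 carries a formal positive charge beside the formal negative charge on O6. In partner B, C7 bears a phenyl group and one hydrogen and is doubly bonded to N3, and N3 carries a methylene group with a cyano group on it. Two new bonds close the ring, C5-N3 and O6-C7. C5-N1 drops to a double bond, and N3-C7 drops to a single bond. The product has no formal charges left, and C5 keeps its methyl group.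

That leaves several open questions. How far has each new bond come at the saddle point? What has become of the bonds already in place? Which partner gives electrons, and how high is the climb?

The saddle point has a single imaginary frequency of 417i cm-1. Its two forming bonds show lengths of 2.00 Å for C5-N3 and 2.34 Å for O6-C7 at the transition state. In the finished ring, the same bonds appear with a C5-N3 distance of 1.40 Å at the product end of the path and an O6-C7 distance of 1.42 Å. In the motion across the saddle, of the stretching of the two forming bonds in the imaginary mode, C5-N3 makes up 83%.

Distances alone give no common scale for the two bonds, and bond orders supply one. By bond order is meant the Wiberg bond order in the IAO basis, by charge the IAO charge, at B3LYP-D3(BJ)/def2-SVP. On this scale, the bond order of O6-C7 at the transition state, 0.20, is smaller than that of C5-N3, 0.37. C5-N3 has covered 33% of the way to its product bond order at the transition state, and O6-C7 has covered 20% of the way to its product bond order. On average the two forming bonds stand at 27% of their change in bond order, and the calculation assigns the structure a synchronicity of 0.76 at the transition state. Among the bonds already in place, the optimised structure has a C5-N1 bond order of 2.08 at the transition state, an N3-C7 bond order of 1.59 and an N1-O6 bond order of 1.34. Where, then, does this point lie between the two ends of the path? The transition state is early.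

The direction of electron flow can be approached in two ways. The frontier orbitals provide the first: the gap from the HOMO of partner A to the LUMO of partner B at B3LYP-D3(BJ)/def2-SVP, 5.0 eV, is smaller than the gap from the HOMO of partner B to the LUMO of partner A at B3LYP-D3(BJ)/def2-SVP, 7.9 eV. The charges of the two molecules provide the second: partner B has given up 0.04 e of charge at the transition state, and partner A has taken up 0.04 e of charge at the transition state.

There remains the height of the climb and the place where the step ends. What follows is electronic energy at ωB97M-V/def2-TZVP on geometries from B3LYP-D3(BJ)/def2-SVP in the gas phase wherever nothing else is named, with each barrier counted from the separated molecules. The calculation places the transition state at a 9.3 kcal/mol barrier in electronic energy above the separated molecules at ωB97M-V/def2-TZVP//B3LYP-D3(BJ)/def2-SVP in the gas phase. The step closes with a reaction energy in electronic energy between the separate, relaxed molecules of the two sides at ωB97M-V/def2-TZVP//B3LYP-D3(BJ)/def2-SVP in the gas phase that comes to -42.0 kcal/mol.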